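Given only `C[Si](C)(C)[N:2]=[N+:6]=[N-:1].FC(F)(F)C[C:3]#[CH:9]>>C[Si](C)(C)[n:2]1[n:6][n:1][c:3](CC(F)(F)F)[cH:9]1`, the forecaster pictured the three nitrogens of the azide and the two carbons of the triple bond closing on each other to give a five-membered ring. The step drawn here, read from left to right, is a 1,3-dipolar cycloaddition of an azide to an alkyne. Partner A is `C[Si](C)(C)[N:2]=[N+:6]=[N-:1]`, which bears N1, N2 and N6, and partner B is `[CH:9]#[C:3]CC(F)(F)F`, which bears C3 and C9.

Before any picture is trusted, what can be read off the drawing? N2 carries the trimethylsilyl group, N1 is the terminal nitrogen, and N6 stands between them. C9 is the terminal alkyne carbon with its hydrogen, and C3 carries the trifluoroethyl group through a methylene. Two bonds form, N2-C9 and N1-C3, and the ring of the product holds N2, N6, N1, C3 and C9. The drawing goes no further. Three things remain to be known: how high the barrier is, how long the new bonds are at the transition state, and where that transition state stands on the path.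

The forecaster reasoned that the trifluoroethyl group would pull density out of the triple bond through the sigma framework. It expected a somewhat better acceptor and a somewhat reduced barrier. The silicon on N2 was thought to matter little. The forecaster judged the uncatalysed reaction slow by nature. Loss of rotational freedom should add to the intrinsic electronic barrier when the count starts from the complex of the two partners. From these considerations the forecaster guessed a figure for the free-energy barrier. Both new bonds should be long at the transition state and only modestly different. The forecaster expected N2-C9 to be the shorter of the two, since N1 would approach a carbon flanked by the trifluoroethyl group. A strongly exothermic step should have a transition state resembling the reactants. Even so, the forecaster judged that the lengths it had in mind would mark a central transition state.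

Each of these claims now needs its number, and the energy comes first. What follows is free energy (low modes after Grimme, 1 atm) at ωB97M-V/def2-TZVP on geometries from B3LYP-D3(BJ)/def2-SVP in the gas phase, with each barrier counted from the complex of the two partners, wherever nothing else is named.

What does each partner pay to reach the shape it has at the transition state? The electronic distortion energy of partner B at B3LYP-D3(BJ)/def2-SVP in the gas phase, 8.7 kcal/mol, is smaller than that of partner A, 20.0 kcal/mol. And what comes back once the two distorted molecules meet? The pair has an electronic interaction energy of -13.4 kcal/mol between the two distorted partners at the transition state at B3LYP-D3(BJ)/def2-SVP in the gas phase. The 20.0 kcal/mol of electronic energy to distort partner A, the 8.7 kcal/mol of electronic energy to distort partner B and the electronic interaction energy of -13.4 kcal/mol between them add up to the barrier of 15.3 kcal/mol in electronic energy above the separated molecules at B3LYP-D3(BJ)/def2-SVP in the gas phase.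

How high, then, is the climb? The calculation arrives at a barrier that comes to 25.9 kcal/mol above the complex of the two partners, in free energy (low modes after Grimme, 1 atm) at ωB97M-V/def2-TZVP//B3LYP-D3(BJ)/def2-SVP in the gas phase. The blind forecast of 29.0 kcal/mol for the barrier in free energy (low modes after Grimme, 1 atm) above the complex of the two partners at ωB97M-V/def2-TZVP//B3LYP-D3(BJ)/def2-SVP in the gas phase came out 3.1 kcal/mol too high.

And what lies at the far end of the path? The step closes with a reaction energy of -59.4 kcal/mol between the minima at the two ends of the path, in free energy (low modes after Grimme, 1 atm) at ωB97M-V/def2-TZVP//B3LYP-D3(BJ)/def2-SVP in the gas phase.

Next, the geometry: how long is each new bond at the saddle point? The optimised structure has N2-C9 at 2.14 Å at the transition state. The forecast of 2.18 Å for N2-C9 came out 0.04 Å too long, which counts as a hit. For the other new bond, the same structure has N1-C3 at 2.18 Å. The forecast of 2.27 Å for N1-C3 came out 0.09 Å too long, which counts as a hit. The finished ring has N2-C9 at 1.36 Å at the product end of the path and N1-C3 at 1.37 Å.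

The position of the transition state calls for a second measure beside the lengths. Bond orders are Wiberg bond orders in the IAO basis and charges are IAO charges, at B3LYP-D3(BJ)/def2-SVP. What do the new bonds amount to at the saddle point? The computed structure has an N2-C9 bond order of 0.31 at the transition state and an N1-C3 bond order of 0.30. What remains in the bonds of the azide chain? There the calculation has an N2-N6 bond order of 1.50 and an N6-N1 bond order of 2.10. Between the two alkyne carbons stands a C9-C3 bond order of 2.53.

How much of the road to the product do the new bonds have behind them? N2-C9 stands at 24% of its change in bond order at the transition state, and N1-C3 stands at 22% of its change in bond order. The two forming bonds have made 23% of their change in bond order on average. The blind forecast that the transition state would be central does not hold: the transition state is early.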